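`COC(=O)[C:1]1=[C:2](C(OC)OC)[C@@H:5]2O[C@H:4]1[CH:7]=[CH:6]2`

Let's look at what is on the board. C1 carries the ester group, C2 carries the dimethyl acetal group, and the two carbons share a drawn double bond. C4 sits next to C1 and C5 next to C2, and these two bridgehead carbons share the ring oxygen. C6 and C7 carry only hydrogen.

Here is the reaction as we draw it: `COC(=O)[C:1]1=[C:2](C(OC)OC)[C@@H:5]2O[C@H:4]1[CH:7]=[CH:6]2>>COC(=O)[c:1]1[c:2](C(OC)OC)[cH:5]o[cH:4]1.[CH:6]#[CH:7]`. The step drawn here, read from left to right, is a retro-Diels-Alder loss of an alkyne from a 7-oxanorbornadiene to a furan.

So C5-C6 and C4-C7 break, C6 and C7 leave as acetylene, and C7-C6 rises to a triple bond. What remains, C1, C2, C4, C5 and the oxygen, is the furan ring, with the ester group and the acetal group on neighbouring carbons. How high is the climb, and where does it end?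

The forecaster reasoned that the new furan ring and the opened bicycle would repay only part of the cost of the triple bond. The forecaster thought the ester group would stabilise the product a little. The forecaster reasoned that bare acetylene would gain nothing from substituents. From the structures one would therefore expect a step uphill in electronic energy. The forecaster pictured an intrinsic barrier with that reaction energy laid on top.

One convention for everything that comes: energies are given in electronic energy at ωB97M-V/def2-TZVP//B3LYP-D3(BJ)/def2-SVP in the gas phase, unless something else is named, and a barrier is counted from the reactant at its lowest located minimum. For the bare electronic energy the calculation finds a barrier of 42.4 kcal/mol in electronic energy above the reactant at its lowest located minimum at ωB97M-V/def2-TZVP//B3LYP-D3(BJ)/def2-SVP in the gas phase. The blind forecast of 33.0 kcal/mol for the barrier in electronic energy above the reactant at its lowest located minimum at ωB97M-V/def2-TZVP//B3LYP-D3(BJ)/def2-SVP in the gas phase lies 9.4 kcal/mol under the calculated value.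

Now we walk through the kinds of energy. Taking zero-point energy next, we write down a barrier of 39.0 kcal/mol in electronic energy with zero-point energy above the reactant at its lowest located minimum at ωB97M-V/def2-TZVP//B3LYP-D3(BJ)/def2-SVP in the gas phase. The enthalpy of activation is the difference in enthalpy between the saddle point and the reactant, each taken as electronic energy plus zero-point energy, thermal energy of motion and the pressure-volume term. On that footing we have a barrier of 39.7 kcal/mol in enthalpy above the reactant at its lowest located minimum at ωB97M-V/def2-TZVP//B3LYP-D3(BJ)/def2-SVP in the gas phase. Free energy in the harmonic treatment gives a barrier of 38.2 kcal/mol in free energy (harmonic, 1 atm) above the reactant at its lowest located minimum at ωB97M-V/def2-TZVP//B3LYP-D3(BJ)/def2-SVP in the gas phase. Changing the standard state gives a barrier of 38.2 kcal/mol in free energy (harmonic, 1 M) above the reactant at its lowest located minimum at ωB97M-V/def2-TZVP//B3LYP-D3(BJ)/def2-SVP in the gas phase. With the low modes after Grimme we write a barrier of 38.4 kcal/mol in free energy (low modes after Grimme, 1 atm) above the reactant at its lowest located minimum at ωB97M-V/def2-TZVP//B3LYP-D3(BJ)/def2-SVP in the gas phase. The other standard state gives a barrier of 38.4 kcal/mol in free energy (low modes after Grimme, 1 M) above the reactant at its lowest located minimum at ωB97M-V/def2-TZVP//B3LYP-D3(BJ)/def2-SVP in the gas phase.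

Where does the step lead? We first write down a 10.7 kcal/mol reaction energy in electronic energy between the minima at the two ends of the path at B3LYP-D3(BJ)/def2-SVP in the gas phase. The step shows a 13.7 kcal/mol reaction energy in electronic energy between the minima at the two ends of the path at ωB97M-V/def2-TZVP//B3LYP-D3(BJ)/def2-SVP in the gas phase. We finish on a 17.6 kcal/mol reaction energy in electronic energy between the separate, relaxed molecules of the two sides at ωB97M-V/def2-TZVP//B3LYP-D3(BJ)/def2-SVP in the gas phase. The blind forecast of 6.0 kcal/mol for the reaction energy in electronic energy between the separate, relaxed molecules of the two sides at ωB97M-V/def2-TZVP//B3LYP-D3(BJ)/def2-SVP in the gas phase lies 11.6 kcal/mol under the calculated value.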